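`C=C/[CH:4]=[CH:7]\[CH:8]=[CH:5]/[CH2:3]c1ccoc1>>C=C[CH2:4]/[CH:7]=[CH:8]\[CH:5]=[CH:3]\c1ccoc1`

`C=C/[CH:4]=[CH:7]\[CH:8]=[CH:5]/[CH2:3]C(F)F>>C=C[CH2:4]/[CH:7]=[CH:8]\[CH:5]=[CH:3]\C(F)F`

The pair shown is made of two reactions of a single class: each time, from left to right as drawn, a [1,5]-sigmatropic hydrogen shift.

The 3-furyl member and the difluoromethyl member share one carbon chain, with the atoms C4, C7, C8, C5 and C3 in a row and a vinyl group at the C4 end. On the left-hand side of each reaction stands an open-chain triene: C4 and C7 are joined by a double bond, C8 and C5 by another, and C3 is a saturated carbon that carries H3. On the right-hand side stands an isomer, again an open-chain triene, with C4 as the saturated carbon. The H3-C4 bond forms and the H3-C3 bond breaks. C3-C5 rises to a double bond and C8-C7 rises to a double bond, while C5-C8 drops to a single bond and C7-C4 drops to a single bond. The one group changed is the substituent on C3: a five-membered furan ring joined through a ring carbon in the 3-furyl member, and a carbon bearing two fluorines and one hydrogen in the difluoromethyl member. On both sides that group stands directly on C3, an atom whose bonds change: on the left on the carbon holding H3, on the right on one end of the C3-C5 double bond.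

Lower means further towards the negative; at 1.0 kcal/mol or less apart, two reaction energies are too close to call; the same structures, those optimised at B3LYP-D3(BJ)/def2-SVP, are used at both levels; neither the kind of energy nor the medium changes: each number is an electronic reaction energy in the gas phase; right-hand side less left-hand side, taken between the reactant and the product, each at its lowest located minimum: that is either member's reaction energy.

At B3LYP/def2-SVP, -0.5 kcal/mol is computed as the reaction energy of the 3-furyl member, 7.3 kcal/mol as that of the difluoromethyl member, so that the 3-furyl member lies 7.8 kcal/mol lower.

For the reaction energy at B3LYP-D3(BJ)/def2-SVP the calculation returns 0.1 kcal/mol for the 3-furyl member and 7.6 kcal/mol for the difluoromethyl member; the 3-furyl member's reaction energy is the lower of the two, by 7.5 kcal/mol.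

On paper, the difluoromethyl member's reaction forwards and the 3-furyl member's backwards add up to an exchange, whose energy is the difluoromethyl member's reaction energy less the 3-furyl member's.

The 3-furyl member's reaction energy shifts by +0.6 kcal/mol between B3LYP/def2-SVP and B3LYP-D3(BJ)/def2-SVP; the difluoromethyl member's shifts by +0.3 kcal/mol; the difference reads +7.8 kcal/mol at B3LYP/def2-SVP and +7.5 kcal/mol at B3LYP-D3(BJ)/def2-SVP and so changes by 0.3 kcal/mol.

For this class the count runs over 243 pairs, which draw on 139 reactions: a reaction energy shifts by 0.7 kcal/mol in the median, a difference by 0.4 kcal/mol (sizes only); eight in ten differences change by 1.1 kcal/mol at most; ranking is possible at B3LYP/def2-SVP for 134 pairs: at B3LYP-D3(BJ)/def2-SVP the ranking comes out the same in 117, opposite in 2, too close to call in 15; this pair is one of the pairs counted for the class.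

Given a further pair from this class, carry the difference at B3LYP/def2-SVP over unchanged; eight times out of ten the difference at B3LYP-D3(BJ)/def2-SVP lies within 1.1 kcal/mol of that; the ranking is kept in 117 of 134 ranked pairs; single reaction energies are shifted more, but less than twice as much: 0.7 kcal/mol against 0.4 kcal/mol in the median; the accuracy of either level is not what these counts test.

Carried over unchanged, this pair's difference would be off by 0.3 kcal/mol, within the 1.1 kcal/mol allowed; and the 3-furyl member keeps the lower reaction energy from B3LYP/def2-SVP to B3LYP-D3(BJ)/def2-SVP.

How often such an estimate holds was counted on some computed cases of the class; for further cases it may hold less often.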